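The forecaster had the drawn structures, the list of bonds that change, the level and the medium. It had no energy, no length and no bond order from the calculation. The reactant `C=CC[C@@H]1C[C@@H:9]2[CH:8]=[N:7][C@@:6]1(C)[N:1]=[N:3]2` holds a six-membered ring spanned by a bridge of two nitrogens joined by a double bond. C6 is bonded to N1, N7, a methyl group and a ring carbon that bears a three-carbon side chain ending in a double bond. C9 is bonded to N3, to C8 and to a ring methylene, and C8 is doubly bonded to N7.

What must change can be read off the drawing. C6-N1 and N3-C9 break, and the two nitrogens leave as dinitrogen. C6-N7 rises to a double bond, C9-C8 rises to a double bond, and C8-N7 drops to a single bond, which leaves the ring `C=CC[C@@H]1CC=CN=C1C`.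

How high should the barrier be? The forecaster pictured a retro-cycloaddition in which both carbon-nitrogen bonds go in one concerted event. It judged the height from concerted cleavages of related bicyclic azo compounds. It reasoned that the conjugation growing along C9, C8, N7 and C6 should lower the barrier somewhat against a saturated case.

Which bond should stretch further? The forecaster expected the two bonds to make unequal progress. It reasoned that partial radical or cationic character at quaternary C6 should draw support from the methyl group and from the lone pair of N7, but it was probably mistaken about that lone pair, which lies in the plane of the imine and overlaps poorly with the orbital developing at C6. Such character at C9 was expected to draw support through C8, though less so at the transition state. The forecaster concluded that C6-N1 should be the more stretched of the two and that N3-C9 should trail it.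

What should the transition state look like? The forecaster expected a strongly exothermic step, driven by the triple bond of dinitrogen and by the new conjugation in the ring. It argued that bonds already well stretched should nevertheless make the transition state central.

So to the height of the climb. What follows is electronic energy at ωB97M-V/def2-TZVP on geometries from B3LYP-D3(BJ)/def2-SVP in the gas phase wherever nothing else is named, with each barrier counted from the minimum at the reactant end of the path. For this loss of dinitrogen the calculation arrives at a 10.6 kcal/mol barrier in electronic energy above the minimum at the reactant end of the path at ωB97M-V/def2-TZVP//B3LYP-D3(BJ)/def2-SVP in the gas phase. The blind forecast of 31.0 kcal/mol for the barrier in electronic energy above the minimum at the reactant end of the path at ωB97M-V/def2-TZVP//B3LYP-D3(BJ)/def2-SVP in the gas phase lies 20.4 kcal/mol over the calculated value. The other end of the path, with the ring and dinitrogen apart, comes with a -36.6 kcal/mol reaction energy in electronic energy between the minima at the two ends of the path at ωB97M-V/def2-TZVP//B3LYP-D3(BJ)/def2-SVP in the gas phase.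

What are the lengths of the two bonds that break? The optimised structures have C6-N1 measuring 1.52 Å at the reactant end of the path and C6-N1 measuring 1.81 Å at the transition state. The forecast of 2.15 Å for C6-N1 is 0.34 Å longer than the calculated value. On the other side of the bridge they have N3-C9 measuring 1.51 Å at the reactant end of the path and N3-C9 measuring 1.84 Å at the transition state. The forecast of 1.95 Å for N3-C9 is 0.11 Å longer than the calculated value and counts as a hit. C6-N1 at the transition state, 1.81 Å, and N3-C9, 1.84 Å, are about the same.

What bonding is present at the saddle point? By bond order is meant the Wiberg bond order in the IAO basis, by charge the IAO charge, at B3LYP-D3(BJ)/def2-SVP. The two bridge bonds to carbon show a bond order of 0.57 for C6-N1 at the transition state and a bond order of 0.57 for N3-C9. Around the ring the calculation has a bond order of 1.25 for C6-N7, a bond order of 1.24 for C9-C8 and a bond order of 1.58 for C8-N7. The departing pair of nitrogens shows a bond order of 2.33 for N1-N3.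

How far have the breaking bonds come, and how do they move relative to each other? N3-C9 and C6-N1 are about equally far along at the transition state. Along the path the bonds change in one stage. Along the path N3-C9 and C6-N1 change together. C6-N1 has covered 38% of the way to its product bond order at the transition state, and N3-C9 has covered 39% of the way to its product bond order. The two breaking bonds have made 38% of their change in bond order on average. The blind forecast that the transition state would be central does not hold: the saddle point is early.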